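The bonds at stake in `CCC(C)(C)[S@H+:8][Si-:6](C)C>>CCC(C)(C)[S:8][SiH:6](C)C` are Si6-H8, which forms, and S8-H8, which breaks. As drawn, from left to right, this step is a shift of a hydrogen from sulfur to silicon in the Lewis adduct of a silylene with a single thiol molecule, the second half of the insertion into the S-H bond, computed in the gas phase. On the left, S8 carries H8, a formal positive charge and a tertiary carbon bearing two methyl groups and an ethyl group. Si6, with a formal negative charge, carries two methyl groups and is joined to S8. On the right, the former H8 sits on Si6, and both formal charges are gone. The question is what happens between these two drawings. Where does H8 stand at the saddle point? How far has each of the two bonds changed there, and which has come further? Where does the saddle point lie between the two ends, and how high is it?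

The end points frame the shift, with S8-H8 measuring 1.35 Å at the reactant end of the path and Si6-H8 measuring 1.49 Å at the product end of the path. Between them, the optimised structure has Si6-H8 at 1.68 Å and S8-H8 at 1.62 Å at the transition state. The calculation locates this saddle point with a single imaginary frequency of 890i cm-1. How do the two bonds share that motion? Si6-H8 makes up 40% of the stretching of the two forming and breaking bonds in the imaginary mode, and S8-H8 makes up 60% of the stretching of the two forming and breaking bonds in the imaginary mode.

To compare the bonds themselves, a scale is needed: the charges are IAO charges and the bond orders are of Wiberg's kind, in the IAO basis, at B3LYP-D3(BJ)/def2-SVP. On that scale the saddle point has an Si6-H8 bond order of 0.51 at the transition state and an S8-H8 bond order of 0.45. Measured against the end points, Si6-H8 has covered 57% of the way to its product bond order, and S8-H8 has covered 56% of the way to its product bond order. Si6-H8 and S8-H8 are about equally far along at the transition state, with a synchronicity of 0.99 at the transition state. Si6-S8 is drawn as a single bond on both sides. The calculation assigns it an Si6-S8 bond order of 0.69 at the transition state.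

How do the atoms that carry the formal charges in the drawing compare between the reactant and the saddle point? For silicon, the calculation has a charge of 0.27 e on Si6 at the reactant end of the path and a charge of 0.51 e on Si6 at the transition state. For sulfur, it has a charge of 0.13 e on S8 at the reactant end of the path and a charge of -0.12 e on S8 at the transition state.

As for the position of the saddle point, the two forming and breaking bonds have made 57% of their change in bond order on average, and the transition state is central. The path has a single stage.

That leaves the energies. Here, unless something else is named, barriers are counted from the reactant at its lowest located minimum and given in electronic energy, in the gas phase, at PBE0-D3(BJ)/def2-TZVP//B3LYP-D3(BJ)/def2-SVP. The climb from the adduct comes out as a barrier that comes to 12.6 kcal/mol above the reactant at its lowest located minimum, in electronic energy at PBE0-D3(BJ)/def2-TZVP//B3LYP-D3(BJ)/def2-SVP in the gas phase. The step ends with a reaction energy of -53.0 kcal/mol between the reactant and the product, each at its lowest located minimum, in electronic energy at PBE0-D3(BJ)/def2-TZVP//B3LYP-D3(BJ)/def2-SVP in the gas phase.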